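What sits on the ring carbons of `O=[C:7]1[CH:9]=[C:5](Cl)[C@@H:1]1c1ccco1`? C1 carries one hydrogen and a furan ring, joined through the furan carbon next to the furan oxygen. C5 carries chlorine, C9 carries one hydrogen, and C7 is the carbonyl carbon. C5 and C1 are neighbours, so the chlorine and the furan ring stand on adjacent ring carbons. C7 is bonded to C1 as well, so the carbonyl carbon and the furan-bearing carbon share the bond C7-C1.

What kind of ring is this? Four carbons make it up, and a ketone sits in it: the molecule is a cyclobutenone. C9-C5 is drawn as the double bond, while C5-C1, C7-C1 and C7-C9 are drawn single. C1 is the one ring carbon with four single bonds, and it is a stereocentre.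

What does the reaction do to this ring? The reaction as drawn is `O=[C:7]1[CH:9]=[C:5](Cl)[C@@H:1]1c1ccco1>>O=[C:7]=[CH:9]/[C:5](Cl)=[CH:1]/c1ccco1`. The ring opens: C7-C1 breaks, and an open chain of C7, C9, C5 and C1 remains. One bond breaks and none forms. C7-C9 rises to a double bond, so C7 becomes the central carbon of a ketene. C5-C1 rises to a double bond, and C9-C5 drops to a single bond.

What stays in place? The chlorine stays on C5, the furan ring and its hydrogen on C1, and the other hydrogen on C9. The carbon-oxygen double bond at C7 and the furan ring are drawn alike on both sides. C1 is a stereocentre no more: in the product it is a double-bond carbon, and C9 and the furan ring stand on opposite sides of C5-C1.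

What does it cost to break C7-C1?

Each number in a solvent rests on single points at the gas-phase geometries, in electronic energy at B3LYP-D3(BJ)/def2-SVP, and is set against the gas phase; the barrier is counted from the minimum at the reactant end of the path; up to 0.5 kcal/mol counts as about the same. For this ring opening the calculation finds a barrier of 16.6 kcal/mol in the gas phase.

In the conductor-like model acetonitrile raises the barrier by 1.5 kcal/mol and toluene raises it by 0.8 kcal/mol. In SMD acetonitrile raises the barrier by 1.9 kcal/mol and toluene raises it by 1.3 kcal/mol. The conductor-like model and SMD lie within 0.5 kcal/mol of each other in the barrier, for each solvent.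

Charges are IAO charges. The labelled atoms are the ring carbons of the reactant as drawn, C1, C5, C7 and C9: C7-C1 breaks, C7-C9 rises to a double bond, C5-C1 rises to a double bond and C9-C5 drops to a single bond. The labelled atoms bear 0.17 e more charge, whatever its sign, at the transition state than at the reactant end of the path. Take 100 steps computed alike whose labelled atoms bear over 0.10 e more charge, signs aside, at the transition state: acetonitrile in the conductor-like model lowers the barrier in 64 of them, leaves it about the same in 20 and raises it in 16; this step is among the 16 with the higher barrier; in SMD acetonitrile raises this step's barrier.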